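I start with the drawing. The methoxy member is drawn as `CO[c:2]1o[cH:6][cH:8][cH:1]1.C/[N:9]=[CH:4]/C1CC1>>CO[C@@:2]12O[C@@H:6]([CH:8]=[CH:1]1)[N:9](C)[C@H:4]2C1CC1`. The furan ring of `CO[c:2]1[cH:1][cH:8][cH:6]o1` carries its methoxy group on C2. C2 is a reacting atom, and C2-C4 forms there. C6 sits at the other end of the ring and carries only hydrogen, and C6-N9 forms there. The imine `C/[N:9]=[CH:4]/C1CC1` has a methyl on N9 and a cyclopropyl on C4. The second member has `CC[c:2]1[cH:1][cH:8][cH:6]o1` as its ring partner, with an ethyl group on C2 and the same imine. I note the site: the one change sits directly on an atom that receives a new bond. Two bonds form, and the reacting atoms make a ring of six atoms, endo in each member.

Before any number, I set out the forecast. The forecaster reasoned that the ethyl group would add little. It thought the methoxy group would push electron density into the ring and raise the ring's filled orbital. That should narrow the gap to the imine's empty orbital. The forecaster argued that the oxygen lone pairs on C2 would stabilize positive character there. It thought the lost conjugation of the methoxy group with the ring would be outweighed. The forecaster expected the methoxy member to have the lower barrier by a moderate margin.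

Energies next: unless the sentence names something else, read every energy as electronic energy at ωB97M-V/def2-TZVP on geometries from B3LYP-D3(BJ)/def2-SVP in the gas phase and every barrier as measured from the separated molecules. The blind forecast that the methoxy member would have the lower barrier does not hold: the barrier in electronic energy above the separated molecules at ωB97M-V/def2-TZVP//B3LYP-D3(BJ)/def2-SVP in the gas phase for the methoxy member, 31.6 kcal/mol, is higher than that for the ethyl member, 30.2 kcal/mol. On the size of the gap, the blind forecast of 2.0 kcal/mol for the gap by which the methoxy member would lie below the other, both barriers taken in electronic energy above the separated molecules at ωB97M-V/def2-TZVP//B3LYP-D3(BJ)/def2-SVP in the gas phase, came out 3.4 kcal/mol too large. I write the difference down plainly and keep it: the barrier in electronic energy above the separated molecules at ωB97M-V/def2-TZVP//B3LYP-D3(BJ)/def2-SVP in the gas phase of the methoxy member lies 1.4 kcal/mol above that of the ethyl member.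

Now I open the transition states. Bond orders are Wiberg bond orders in the IAO basis and charges are IAO charges, at B3LYP-D3(BJ)/def2-SVP. The group sits on C2. The bond I ask about now is C2-C4. The share of its change in bond order that C2-C4 has made at the transition state of the ethyl member, 56%, is larger than that at the transition state of the methoxy member, 50%. I take the other new bond, C6-N9, and its carbon in one go: the two members are about the same in the share of its change in bond order that C6-N9 has made and the charge on C6, all at the transition state. I set the two new bonds against each other in one member: C2-C4 and C6-N9 are about equally far along at the transition state of the methoxy member.

Charges now, at the atoms that bond. On the carbon with the group, the charge on C2 at the transition state of the methoxy member, 0.34 e, is more positive than that at the transition state of the ethyl member, 0.18 e. At the nitrogen, the charge on N9 at the transition state of the methoxy member, -0.31 e, is more positive than that at the transition state of the ethyl member, -0.34 e. The imine carbon I read member by member: the calculation shows C4 with a charge of -0.03 e at the transition state of the methoxy member beside C4 with a charge of -0.01 e at the transition state of the ethyl member.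

As for where each saddle point sits on the path, the transition state is central in both members. Then I go to the end of the step: the reaction energy in electronic energy between the separate, relaxed molecules of the two sides at ωB97M-V/def2-TZVP//B3LYP-D3(BJ)/def2-SVP in the gas phase for the ethyl member, -2.6 kcal/mol, is higher than that for the methoxy member, -5.8 kcal/mol. One last look at the two barriers, on the geometry's own level: the barrier in electronic energy above the separated molecules at B3LYP-D3(BJ)/def2-SVP in the gas phase for the ethyl member, 28.2 kcal/mol, and that for the methoxy member, 28.6 kcal/mol, are about the same.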